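As drawn, `CC(=O)c1cn[c:6]([N:8]=[N+:2]=[N-:4])[n:3]c1>>CC(=O)c1cn[c:6]2[n:8][n:2][n:4][n:3]2c1` places an azide group on C6, with N8 as the attached atom and N4 as the terminal one, and ring nitrogens on both sides of C6, one of them N3. As drawn, from left to right, this step is an azide-tetrazole ring closure. The reactant has one ring of six atoms, four carbons and two nitrogens. An acetyl group stands on the ring carbon para to C6. N3 is bonded to C6 and to a ring carbon that bears a hydrogen, and it carries no substituent. Along the azide chain N8, N2, N4, the drawing puts a formal positive charge on N2 and a formal negative charge on N4. The new bond is N3-N4, which gives N3 a third neighbour and removes both formal charges. It closes a five-membered ring of C6, N8, N2, N4 and N3, fused to the six-membered ring through the shared atoms C6 and N3. C6-N8, drawn single in the reactant, gains double-bond character in the product, and N2-N4, drawn double in the azide, stands as a bond of the new ring. On geometries from B3LYP-D3(BJ)/def2-SVP throughout: electronic energies in the gas phase, with barriers from the reactant at its lowest located minimum. The barrier of this step: 27.5 kcal/mol at M06-2X/def2-TZVP; 24.0 kcal/mol at ωB97M-V/def2-TZVP; the move, -3.5 kcal/mol. For that change the class's median is -3.4 kcal/mol over 430 steps computed alike; eight of ten lie between -3.6 kcal/mol and -2.9 kcal/mol; this step lies inside that span. For a next step of this class computed alike, add the class's median to its barrier at M06-2X/def2-TZVP and allow 0.5 kcal/mol either way for the barrier at ωB97M-V/def2-TZVP: among the steps counted the allowance covered eight of ten or more. Taken as it is, this step's barrier at M06-2X/def2-TZVP misses the one at ωB97M-V/def2-TZVP by 3.5 kcal/mol; with the median added it reads 24.1 kcal/mol and misses by 0.1 kcal/mol: within the allowance. This step belongs to the 430 steps counted.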